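Question: for the step `N#C[C:2](=[CH2:8])[CH-:5][N+:7]#[C:3]c1ccoc1>>N#C[C:2]1=[CH:5][N:7]=[C:3](c2ccoc2)[CH2:8]1`, how high is the barrier, and how far does the number differ from level to level?

The reactant is `[CH2:8]=[C:2](C#N)[CH-:5][N+:7]#[C:3]c1ccoc1`. C3 carries a furan ring and is drawn triple-bonded to N7, which bears a formal positive charge. N7 is joined to C5, which carries a single hydrogen and a formal negative charge. C5 is joined to C2, and C2 carries the cyano group and is double-bonded to the methylene end, C8. The chain C3, N7, C5, C2, C8 therefore has the carbon with the furan ring at one end and the methylene carbon at the other.

The product is `N#C[C:2]1=[CH:5][N:7]=[C:3](c2ccoc2)[CH2:8]1`, with a five-membered ring that holds C2, C5, N7, C3 and C8. The new bond C3-C8 forms and closes that ring. C2-C8 drops to a single bond and C5-C2 rises to a double bond. C3-N7 is drawn triple in the reactant and double in the product. The cyano group stays on C2 and the furan ring stays on C3. As drawn, from left to right, this step is a 1,5-electrocyclisation of a C-vinyl nitrile ylide.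

The saddle point and the minima on both sides were optimised at B3LYP-D3(BJ)/def2-SVP, and every other level here is a single point on those geometries. What does each of the other levels do to the barrier, in which direction and by how much? And what is the barrier itself at each level? Energies are given in electronic energy at B3LYP-D3(BJ)/def2-SVP in the gas phase and a barrier is counted from the reactant at its lowest located minimum, unless something else is named.

Begin with the level that shares the functional of the geometry's own level and has another basis set. Going from B3LYP-D3(BJ)/def2-SVP to B3LYP-D3(BJ)/6-31G(d)//B3LYP-D3(BJ)/def2-SVP, in electronic energy in the gas phase, lowers the barrier, counted from the reactant at its lowest located minimum, by 1.5 kcal/mol. Next come two levels that differ from the geometry's own level in functional and basis set alike, and these two share one basis set. Going from B3LYP-D3(BJ)/def2-SVP to PBE0-D3(BJ)/def2-TZVP//B3LYP-D3(BJ)/def2-SVP, in electronic energy in the gas phase, lowers the barrier, counted from the reactant at its lowest located minimum, by 1.7 kcal/mol. Going from B3LYP-D3(BJ)/def2-SVP to ωB97M-V/def2-TZVP//B3LYP-D3(BJ)/def2-SVP, in electronic energy in the gas phase, lowers the barrier, counted from the reactant at its lowest located minimum, by 2.4 kcal/mol. The remaining level shares the basis set of the geometry's own level and has another functional. Going from B3LYP-D3(BJ)/def2-SVP to ωB97X-D/def2-SVP//B3LYP-D3(BJ)/def2-SVP, in electronic energy in the gas phase, moves the barrier, counted from the reactant at its lowest located minimum, by 0.1 kcal/mol: the two values count as about the same.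

Now the barriers themselves, in that order of levels. The reference for all these shifts is an 11.0 kcal/mol barrier at B3LYP-D3(BJ)/def2-SVP in the gas phase, in electronic energy, above the reactant at its lowest located minimum. With the other basis set, the step has a 9.5 kcal/mol barrier at B3LYP-D3(BJ)/6-31G(d)//B3LYP-D3(BJ)/def2-SVP in the gas phase, in electronic energy, above the reactant at its lowest located minimum. The step then faces a 9.3 kcal/mol barrier at PBE0-D3(BJ)/def2-TZVP//B3LYP-D3(BJ)/def2-SVP in the gas phase, in electronic energy, above the reactant at its lowest located minimum. Next comes an 8.6 kcal/mol barrier at ωB97M-V/def2-TZVP//B3LYP-D3(BJ)/def2-SVP in the gas phase, in electronic energy, above the reactant at its lowest located minimum. The remaining level yields an 11.1 kcal/mol barrier at ωB97X-D/def2-SVP//B3LYP-D3(BJ)/def2-SVP in the gas phase, in electronic energy, above the reactant at its lowest located minimum.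

And the energy of the step as a whole, from the reactant to the product? The geometry's own level gives a reaction energy of -44.9 kcal/mol at B3LYP-D3(BJ)/def2-SVP in the gas phase, in electronic energy, between the reactant and the product, each at its lowest located minimum. With the other basis set, the step has a reaction energy of -47.4 kcal/mol at B3LYP-D3(BJ)/6-31G(d)//B3LYP-D3(BJ)/def2-SVP in the gas phase, in electronic energy, between the reactant and the product, each at its lowest located minimum. The calculation then arrives at a reaction energy of -51.0 kcal/mol at PBE0-D3(BJ)/def2-TZVP//B3LYP-D3(BJ)/def2-SVP in the gas phase, in electronic energy, between the reactant and the product, each at its lowest located minimum. Next comes a reaction energy of -52.2 kcal/mol at ωB97M-V/def2-TZVP//B3LYP-D3(BJ)/def2-SVP in the gas phase, in electronic energy, between the reactant and the product, each at its lowest located minimum. The remaining level yields a reaction energy of -51.6 kcal/mol at ωB97X-D/def2-SVP//B3LYP-D3(BJ)/def2-SVP in the gas phase, in electronic energy, between the reactant and the product, each at its lowest located minimum.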